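I start at the metal, with what sits on it. `CO[C@@H]1C(c2ccc(C#N)c(Cl)c2C)=NN2C[C:6](=[O:2])C[C@@H]12.[RuH:3]1<-2<-3<-4<-5<-6(<-[NH2:1]CC[N]1S(=O)(c1ccc(C)cc1)=O)<-[cH]1[c]2(C)[cH]6[c]3([cH]5[c]41C)C>>CO[C@@H]1C(c2ccc(C#N)c(Cl)c2C)=NN2C[C@H:6]([OH:2])C[C@@H]12.[Ru:3]<-1<-2<-3<-4<-56(<-[cH]7[c]5([cH]1[c]4([cH]3[c]27C)C)C)[NH:1]CC[N]6S(=O)(=O)c1ccc(C)cc1`. In the starting complex Ru3 bears mesitylene and a tosylated ethylenediamine. Ru3 holds H3, and N1 holds H1. The carbonyl C6-O2 sits in a five-membered ring, and that ring shares a bond with a second five-membered ring. The drawing shows a transfer of two hydrogens, one from ruthenium and one from nitrogen, to a carbonyl group. By the drawing, C6-H3 and O2-H1 form, and Ru3-H3 and N1-H1 break. A neural network potential named OrbMol v2 supplied both energies and geometries. At the start and at the end the two molecules form one complex.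

The forecaster saw the drawing, the kind of step, the method and a note on the starting form, and no number. The forecaster judged the hydride on Ru3 a good donor, with the mesitylene ring and the sulfonamide nitrogen pushing density onto the metal. It reasoned that the acidified N1-H1 proton held O2 by a hydrogen bond in a six-membered cycle, and it took the start for this bound pair, with no association cost to count. It judged C6 unusually electrophilic and open, in the mistaken belief that this ketone carbon sat in a small ring with strain to relieve on the way to a tetrahedral centre, whereas in a five-membered ring that change usually adds eclipsing strain. It therefore expected a low barrier and one nearly merged concerted step, with the hydride leading and the proton lagging. It reasoned that the unsaturated amido form lost something at the end, yet the sulfonamide and the new carbon-hydrogen and oxygen-hydrogen bonds paid much of that back, and it expected near thermoneutrality, perhaps slightly uphill. For the saddle point it expected a roughly central to slightly early hydride, with Ru3-H3 stretched modestly and C6-H3 still long.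

Now the calculation. At the saddle point the hydride lies nearer to carbon than to the metal but still bridges both, and the proton is on the move. I track the hydride. C6-H3 comes to 1.22 Å at the saddle point. The guess for C6-H3 in the transition structure, 1.55 Å, proved 0.33 Å too long. Ru3-H3 is 1.90 Å at the saddle point. For Ru3-H3 at the saddle point the forecast came to 1.72 Å, 0.18 Å too short. At the transition state the angle Ru3-H3-C6 comes to 150°. I track the proton. O2-H1 reads 1.36 Å at the transition state. At the saddle point N1-H1 reads 1.15 Å. The angle N1-H1-O2 is 165° at the saddle point. I check the carbonyl and the metal. O2-C6 is 1.32 Å at the saddle point. At the saddle point Ru3-N1 is 2.09 Å.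

Now the energies. OrbMol v2 imitates ωB97M-V/def2-TZVPD, and a small network trained at that level on similar steps corrected its electronic energies. Zero-point energy is not part of the electronic energies, and a hydrogen moves in this step. Gas-phase electronic energy is meant, counted from the starting minimum. I read a barrier that comes to 16.6 kcal/mol. A single arrangement and conformer of the partners was followed, and a lower one may exist. For the barrier the forecast was 9.0 kcal/mol, 7.6 kcal/mol too low. Counted from the start, the final form is 5.4 kcal/mol higher. On the end minus the start the forecaster offered 1.0 kcal/mol, which is 4.4 kcal/mol too low. The profile also gives a return barrier of 11.2 kcal/mol. A stop on the way, at an ion pair in which only the hydride has moved, is not ruled out by this method, and it would mean a second saddle point. No bond lengths are given for the start and the end, as too few were checked.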